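Question: in the Claisen rearrangement of `[CH2:1]=[C:7](C)[O:2][CH2:5]/[CH:4]=[CH:3]/OC(C)=O`, which transition state shape, boat or chair, gives the lower barrier, and how do the two transition states compare?

Answer. The structure as drawn shows a chain of six reacting atoms. C3 carries an acetate group, bound through its oxygen, and is doubly bonded to C4. The acetate oxygen and C5 are drawn on opposite sides of that double bond. C4 is joined to the methylene carbon C5, and C5 is bound to the ether oxygen O2. O2 is joined to C7, which carries a methyl group and is doubly bonded to the methylene end C1.

The labelled reaction is `CC(=O)O/[CH:3]=[CH:4]/[CH2:5][O:2][C:7](C)=[CH2:1]>>CC(=O)O[C@H:3]([CH2:1][C:7](C)=[O:2])[CH:4]=[CH2:5]`. C1-C3 forms and O2-C5 breaks. C7-O2 rises to a double bond and C5-C4 rises to a double bond. C1-C7 drops to a single bond and C4-C3 drops to a single bond. The product `[CH2:5]=[CH:4][C@@H:3]([CH2:1][C:7](C)=[O:2])OC(C)=O` is a methyl ketone in which O2 is the carbonyl oxygen on C7. C1 is now a methylene link between C7 and C3. C3 is a stereocentre that keeps its acetate group and bears the vinyl group made of C4 and C5.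

The fork lies in shape alone. Both paths make and break the same bonds and run from the same reactant to the same product. At the transition state the reacting atoms form a ring of six atoms, C1, C7, O2, C5, C4 and C3. One path goes by a boat and the other by a chair.

The forecaster reasoned that no ring tied the two ends of this open chain together. The forecaster thought that a chair would keep the two partial bonds staggered. The forecaster argued that a boat would eclipse its flagpole positions and force contacts between the ring ends and the central atoms. The forecaster judged that the acetate group on C3 would sit in the chair at no penalty. The boat was thought to push that group toward the vinyl ether end. The methyl group on C7 was thought to point outward in either shape. The forecaster expected that these two substituents would widen the gap between the shapes. The forecaster expected that the chair path would have the lower barrier, and that the gap would reach a definite figure.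

What follows is electronic energy at ωB97M-V/def2-TZVP on geometries from B3LYP-D3(BJ)/def2-SVP in the gas phase wherever nothing else is named, with each barrier counted from the reactant at its lowest located minimum. The blind forecast that the chair path would have the lower barrier holds: the barrier in electronic energy above the reactant at its lowest located minimum at ωB97M-V/def2-TZVP//B3LYP-D3(BJ)/def2-SVP in the gas phase on the chair path, 31.3 kcal/mol, is lower than that on the boat path, 34.3 kcal/mol. As to the size of the gap, the blind forecast of 5.0 kcal/mol for the gap by which the chair path would lie below the other, both barriers taken in electronic energy above the reactant at its lowest located minimum at ωB97M-V/def2-TZVP//B3LYP-D3(BJ)/def2-SVP in the gas phase, came out 2.0 kcal/mol too large, which counts as a hit. Between the two shapes, the chair path is favoured over the boat path, of the paths computed, and the barrier in electronic energy above the reactant at its lowest located minimum at ωB97M-V/def2-TZVP//B3LYP-D3(BJ)/def2-SVP in the gas phase of the chair path lies 3.0 kcal/mol below that of the boat path.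

The overall change comes next, from the common reactant to the common product. The reaction energy in electronic energy between the separate, relaxed molecules of the two sides at ωB97M-V/def2-TZVP//B3LYP-D3(BJ)/def2-SVP in the gas phase on the boat path, -20.3 kcal/mol, and that on the chair path, -20.3 kcal/mol, are about the same.

Where do the two saddle points stand along the reaction? The transition state is central in both paths. To follow the individual bonds and atoms, note that charges are IAO charges and bond orders are Wiberg bond orders in the IAO basis, at B3LYP-D3(BJ)/def2-SVP. Set side by side, the two paths are about the same in the share of its change in bond order that C1-C3 has made, the share of its change in bond order that O2-C5 has made, the charge on C1, the charge on O2, the charge on C5 and the charge on C3, all at the transition state. Inside each transition state, the breaking bond and the forming bond can be set against each other. At the boat transition state, C1-C3 is less advanced than O2-C5, and at the chair transition state, O2-C5 is further along than C1-C3.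

The level that supplied the geometries offers a second comparison of the two barriers, in which the barrier in electronic energy above the reactant at its lowest located minimum at B3LYP-D3(BJ)/def2-SVP in the gas phase on the chair path, 26.3 kcal/mol, is lower than that on the boat path, 28.7 kcal/mol.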